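Question: in `C[O:1][C@:3](C)(O)[CH2:7][OH:2]>>C[O:1][CH2:7][C:3](C)(O)[OH:2]`, which bonds change, what does the saddle point look like, and how high is the barrier?

Begin with the groups on the reacting atoms of the reactant `C[O:1][C@:3](C)(O)[CH2:7][OH:2]`. C3 bears four substituents: the methoxy oxygen O1, a methyl group, a hydroxyl group that takes no part in the exchange, and the methylene carbon C7. C7 bears two hydrogens and the hydroxyl oxygen O2. In the product `C[O:1][CH2:7][C:3](C)(O)[OH:2]` the two oxygens have changed places. The methoxy oxygen sits on the methylene carbon, and C3 bears two hydroxyl groups beside its methyl group. Four bonds differ between the two drawings. C3-O1 breaks and C7-O2 breaks. C7-O1 forms and C3-O2 forms. C3 and C7 are bonded to each other on both sides, so the four reacting atoms make a ring of four at the saddle point.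

What would one expect from the structures alone? The forecaster reasoned that a four-membered array gives poor orbital overlap for breaking two bonds and making two at once, and it expected the barrier to be very high for that reason. The forecaster argued that C3 should tolerate positive charge better than the plain methylene C7, because C3 carries a methyl group and a hydroxyl group that could donate into an emerging empty orbital. It reasoned that both oxygens would therefore sit further from C3 than from C7. The breaking C3-O1 bond was expected to be well stretched, and the forming C7-O1 bond was expected to be the shorter of the two. The forecaster concluded that C3-O1 should be further along than C7-O1, since the groups on C3 would favour rupture at that carbon.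

Now the geometry. The calculation places C3-O2 at 2.14 Å and C7-O1 at 1.87 Å and C3-O1 at 2.10 Å and C7-O2 at 1.93 Å at the transition state. On the breaking bond at C3: the forecast of 2.05 Å for C3-O1 came out 0.05 Å too short, which counts as a hit. On the forming bond at C7: the forecast of 1.95 Å for C7-O1 came out 0.08 Å too long, which counts as a hit.

How far has each bond changed? A word on the measure: the bond orders are of Wiberg's kind, in the IAO basis and the charges are IAO charges, at B3LYP-D3(BJ)/def2-SVP on the data set's geometries. For the methoxy oxygen the calculation gives that C3-O1 has made 77% of its change in bond order at the transition state, and C7-O1 has made 42% of its change in bond order. On these two changing bonds: the blind forecast that C3-O1 would be further along than C7-O1 at the transition state holds: at the transition state, C7-O1 is less advanced than C3-O1. For the hydroxyl oxygen it gives that C7-O2 has made 59% of its change in bond order at the transition state, and C3-O2 has made 21% of its change in bond order. At each carbon in turn: at the transition state, C3-O1 is further along than C3-O2, and at the transition state, C7-O2 is further along than C7-O1. Where does the charge sit? The calculation finds C3 with a charge of 0.45 e at the transition state and C7 with a charge of -0.05 e. The two oxygens appear as O1 with a charge of -0.53 e and O2 with a charge of -0.74 e. Over all four bonds, on average the four forming and breaking bonds stand at 50% of their change in bond order, and this is a central transition state.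

Last, the energies. As a convention, energies are given in electronic energy at B3LYP-D3/TZVP in the gas phase, unless something else is named, and a barrier is counted from the reactant as the data set optimised it on its own. The RGD1 data set gives the energies, at B3LYP-D3/TZVP; ours, on the set's geometries, are the bond orders and charges, at B3LYP-D3(BJ)/def2-SVP; the set assigned the saddle point to this reaction with a trained classifier, and it reports no path followed from it at a DFT level. For the forward direction the calculation gives a barrier in electronic energy at B3LYP-D3/TZVP in the gas phase (above the reactant as the data set optimised it on its own) that comes to 72.8 kcal/mol. On this height: the blind forecast of 62.0 kcal/mol for the barrier in electronic energy at B3LYP-D3/TZVP in the gas phase (above the reactant as the data set optimised it on its own) came out 10.8 kcal/mol too low. Comparing the two sides, the calculation gives a reaction energy in electronic energy at B3LYP-D3/TZVP in the gas phase (between the molecules of the two sides, each as the data set optimised it on its own) that comes to -2.0 kcal/mol. For the back reaction it gives a reverse barrier in electronic energy at B3LYP-D3/TZVP in the gas phase (above the product as the data set optimised it on its own) that comes to 74.8 kcal/mol.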